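`C=C/[CH:4]=[N+:3](/C)[O-:8].FC(F)(F)OC[C:2]#[CH:5]>>C=C[C@@H:4]1[N:3](C)[O:8][C:2](COC(F)(F)F)=[CH:5]1`

`C=C/[CH:4]=[N+:3](/C)[O-:8].c1coc(C[C:2]#[CH:5])n1>>C=C[C@H:4]1[N:3](C)[O:8][C:2](Cc2ncco2)=[CH:5]1`

As drawn, from left to right, either reaction is a 1,3-dipolar cycloaddition of a nitrone to an alkyne.

The nitrone is the same in both reactions: C4-N3 is a carbon-nitrogen double bond, N3 carries a methyl group and O8, and C4 carries a vinyl group and a hydrogen. N3 bears the formal plus charge and O8 the formal minus charge. Both alkynes are terminal, with a hydrogen on the end carbon C5 and a methylene group on the inner carbon C2. Two bonds form, C4-C5 and O8-C2, and no bond is drawn as breaking. C4-N3 drops to a single bond, and the C5-C2 triple bond becomes a double bond.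

The one group that differs hangs on that methylene. In the trifluoromethoxy member, the methylene carries the trifluoromethoxy group through its oxygen. In the oxazol-2-yl member, it carries an oxazole ring, joined through the ring carbon between the ring oxygen and the ring nitrogen. In both members the changed group sits one carbon away from C2, an atom that gains a bond.

Each product is a neutral five-membered ring of O8, N3, C4, C5 and C2, with the methyl group on N3, the vinyl group on C4 and the changed group's methylene on C2.

A barrier means, for both members, the height above the separated molecules; the barriers are given in electronic energy, in the gas phase; a gap is called only where it is larger than 1.0 kcal/mol; the geometries come from B3LYP-D3(BJ)/def2-SVP for both levels.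

At B3LYP/def2-SVP the barrier is 14.4 kcal/mol for the trifluoromethoxy member and 16.6 kcal/mol for the oxazol-2-yl member; the trifluoromethoxy member's is the lower by 2.2 kcal/mol.

The trifluoromethoxy member's barrier stands at 7.4 kcal/mol and the oxazol-2-yl member's at 9.5 kcal/mol at B3LYP-D3(BJ)/def2-SVP: the two lie 2.1 kcal/mol apart, and the trifluoromethoxy member has the lower barrier.

Set against B3LYP/def2-SVP, B3LYP-D3(BJ)/def2-SVP moves the trifluoromethoxy member's barrier by -7.0 kcal/mol and the oxazol-2-yl member's by -7.1 kcal/mol; the gap, the oxazol-2-yl member's barrier less the trifluoromethoxy member's, goes from +2.2 kcal/mol to +2.1 kcal/mol: a move of 0.1 kcal/mol.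

Across 266 counted pairs of 274 reactions in this class, the median size of a barrier's move is 7.4 kcal/mol, that of a gap's move 0.6 kcal/mol; 1.1 kcal/mol or less is the move of eight gaps in ten; 181 of the pairs have a gap that is called at B3LYP/def2-SVP: at B3LYP-D3(BJ)/def2-SVP the order is kept in 157 of these, turned round in 2 and too close to call in 22; this pair is one of those counted.

Where a further pair of the class comes in, the estimate of the gap at B3LYP-D3(BJ)/def2-SVP is the gap at B3LYP/def2-SVP, to within 1.1 kcal/mol in eight cases of ten; a barrier by itself moves by 7.4 kcal/mol in the median, at least twice as far as a gap (0.6 kcal/mol); the 1.1 kcal/mol comes from the spread of the gaps' moves and says nothing of the error of either level.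

The gap of this pair moves by 0.1 kcal/mol, which lies within the 1.1 kcal/mol that covers eight cases of ten; the trifluoromethoxy member has the lower barrier at B3LYP/def2-SVP and at B3LYP-D3(BJ)/def2-SVP alike: the order holds.

How often such an estimate holds was counted on some computed cases of the class; for further cases it may hold less often.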